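`COC[C@@H:7](C)/[CH:4]=[CH:5]\[CH:3]=[CH2:9]`

Both paths share one skeleton and one shift of atoms. The reactant is a chain of five carbons, C7, C4, C5, C3 and C9, with a double bond drawn Z between C4 and C5 and a second double bond between C3 and C9 at the end of the chain. C7 carries a hydrogen, H7, a methyl group and a methoxymethyl group. The two drawings, `[CH2:9]=[CH:3]/[CH:5]=[CH:4]\[C@H:7](C)COC` and `[CH2:9]=[CH:3]/[CH:5]=[CH:4]\[C@@H:7](C)COC`, differ only in the handedness at C7. They are mirror images, and either enantiomer can take either path.

Which bonds change? H7 moves from C7 to C9 at the other end of the chain: H7-C9 forms and H7-C7 breaks. C7-C4 rises to a double bond, and C5-C3 rises to a double bond as well. C4-C5 drops to a single bond, and so does C3-C9. The list of changes is the same on both paths, as the labelled reactions show: `COC[C@@H:7](C)/[CH:4]=[CH:5]\[CH:3]=[CH2:9]>>COC/[C:7](C)=[CH:4]/[CH:5]=[CH:3]\[CH3:9]` and `COC[C@H:7](C)/[CH:4]=[CH:5]\[CH:3]=[CH2:9]>>COC/[C:7](C)=[CH:4]\[CH:5]=[CH:3]/[CH3:9]`.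

Where, then, is the fork? It lies at the new double bond. The EZ-alkenes path leads to `[CH3:9]/[CH:3]=[CH:5]\[CH:4]=[C:7](/C)COC`, with the methoxymethyl group and C5 on opposite sides of C7-C4. The ZZ-alkenes path leads to `[CH3:9]/[CH:3]=[CH:5]\[CH:4]=[C:7](\C)COC`, with these two on the same side. C5-C3 is drawn Z in both products.

Three things are open. How long are H7-C7 and H7-C9 at each transition state? How high is each barrier? And does anything in the two saddle points tell them apart?

Take the EZ-alkenes path. H7 stands between C7 and C9 at its saddle point, and in the optimised structure H7-C9 at the EZ-alkenes transition state, 1.43 Å, and H7-C7, 1.43 Å, are about the same.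

The ZZ-alkenes path carries the same H7 between the same C7 and C9. Its saddle point has a matching pair of distances to report: H7-C9 at the ZZ-alkenes transition state, 1.43 Å, and H7-C7, 1.44 Å, are about the same.

How high are these two saddle points? Energies enter the account here, and unless something else is named, an energy here is an electronic energy at ωB97M-V/def2-TZVP on geometries from B3LYP-D3(BJ)/def2-SVP in the gas phase, and a barrier is counted from the reactant at its lowest located minimum. Each path has its barrier in the calculation, and the barrier in electronic energy above the reactant at its lowest located minimum at ωB97M-V/def2-TZVP//B3LYP-D3(BJ)/def2-SVP in the gas phase on the ZZ-alkenes path, 38.1 kcal/mol, and that on the EZ-alkenes path, 38.7 kcal/mol, are about the same.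

What gap separates the two? The barrier in electronic energy above the reactant at its lowest located minimum at ωB97M-V/def2-TZVP//B3LYP-D3(BJ)/def2-SVP in the gas phase of the EZ-alkenes path and that of the ZZ-alkenes path lie 0.6 kcal/mol apart, which counts as about the same. On these numbers, the ZZ-alkenes path and the EZ-alkenes path lie too close to name a winner.

What can be said of the transition states themselves? One question is how far each of the two bonds to H7 has come. Progress along a bond is read from its bond order, and by bond order is meant the Wiberg bond order in the IAO basis, at B3LYP-D3(BJ)/def2-SVP. H7-C7 and H7-C9 are about equally far along at the EZ-alkenes transition state, and at the ZZ-alkenes transition state, H7-C7 and H7-C9 are about equally far along.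

A second question is where the saddle point stands on the way from reactant to product. The transition state is central in both paths.

A third takes the geometry and the bond orders at the saddle point in one view. Here, the two paths are about the same in the H7-C9 distance, the H7-C7 distance, the mean share of their change in bond order that the two forming and breaking bonds have made and the synchronicity, all at the transition state. What differs between the paths as drawn is the arrangement about C7-C4 in the products, with the methoxymethyl group across from C5 on one path and beside it on the other.

And the two products, each set against its reactant? The reaction energy in electronic energy between the separate, relaxed molecules of the two sides at ωB97M-V/def2-TZVP//B3LYP-D3(BJ)/def2-SVP in the gas phase on the ZZ-alkenes path, -3.2 kcal/mol, and that on the EZ-alkenes path, -4.0 kcal/mol, are about the same.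

What do the barriers look like at the level that supplied the geometries? The barrier in electronic energy above the reactant at its lowest located minimum at B3LYP-D3(BJ)/def2-SVP in the gas phase on the ZZ-alkenes path, 34.3 kcal/mol, and that on the EZ-alkenes path, 35.0 kcal/mol, are about the same.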